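What can be read off the drawing alone? The reactant `[H]/[N:2]=[C:8]1/[C@@H]2C[C@@H:9]2C[O:6]1` is a five-membered ring fused to a cyclopropane. In the five-membered ring O6 is bonded on one side to C8 and on the other to a methylene group, and that methylene group is bonded to C9. C8 carries the exocyclic imine nitrogen N2 and sits next to the second ring-fusion carbon. C9 is a ring-fusion carbon of the cyclopropane and bears H9. The product `C1[C@@H]([C-:8]=[NH:2])[C+:9]1C[OH:6]` keeps the three-membered ring, is drawn with a negative formal charge on C8 and a positive one on C9, and ends in a hydroxymethyl group.

Which bonds must change to get there? O6-H9 forms. C9-H9 breaks. C8-O6 breaks, so the five-membered ring opens. The reacting atoms make up a ring of five atoms at the transition state.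

What would one expect with nothing but these structures? The forecaster reasoned that N2 could push electron density toward C8 as O6 leaves. It reasoned that the stretching of the ring bond would therefore be the easier start. The forecaster thought that the hydrogen shift would need an oxygen already made nucleophilic and a weakened bond at the cyclopropane carbon, so it expected the shift to come second. From this it expected a single transition state with two recognisable phases. The forecaster judged that a product with separated charges should lie high above the reactant, so the transition state should look like the product. On the same ground it expected a very large barrier.

Two conventions have to be fixed to test any of this. For the energies, energies are given in electronic energy at B3LYP-D3(BJ)/def2-SVP in the gas phase, unless something else is named, and a barrier is counted from the minimum at the reactant end of the path. For the bonds, bond orders are Wiberg bond orders in the IAO basis.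

Where do H9 and the ring bond stand at the top of the path? By the calculation, 29% into the stretch of the path in which the bonds change, the electronic energy at B3LYP-D3(BJ)/def2-SVP in the gas phase stands at 123.6 kcal/mol above the minimum at the reactant end of the path; O6-H9 is 1.18 Å long (bond order 0.49), C9-H9 is 1.61 Å long (0.36), C8-O6 is 1.54 Å long (0.76). How high is that as a barrier? The calculation gives a 123.6 kcal/mol barrier in electronic energy above the minimum at the reactant end of the path at B3LYP-D3(BJ)/def2-SVP in the gas phase. A second level on the same geometry gives a 122.1 kcal/mol barrier in electronic energy above the minimum at the reactant end of the path at ωB97M-V/def2-TZVP//B3LYP-D3(BJ)/def2-SVP in the gas phase. On the height, the blind forecast of 75.0 kcal/mol for the barrier in electronic energy above the minimum at the reactant end of the path at B3LYP-D3(BJ)/def2-SVP in the gas phase came out 48.6 kcal/mol too low.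

How far have the bond changes come at that point, as a whole? On the position, the blind forecast that the transition state would be late does not hold: judged by how far the bond changes have come, the transition state is central.

What is there to look at next? The two bonds to H9 are the pair to ask about. By the calculation, along the path C9-H9 and O6-H9 change together. The ring bond is the remaining question. On the sequence, the blind forecast that C8-O6 would change before O6-H9 along the path does not hold: along the path C8-O6 lags behind O6-H9. Does this sequence split the path into parts? On the shape, the forecast that the path would run in two stages does not hold: along the path the bonds change in one stage.

What is left of the ring bond, and where is H9, at the product end of the stretch? By the calculation, 100% into the stretch of the path in which the bonds change, the electronic energy at B3LYP-D3(BJ)/def2-SVP in the gas phase stands at 102.3 kcal/mol above the minimum at the reactant end of the path; O6-H9 is 0.98 Å long (bond order 0.84), C9-H9 is 2.37 Å long (0.02), C8-O6 is 2.14 Å long (0.15).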